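`C[C:7]([C-:1](C#N)[N+:5](c1ccccc1Cl)=[CH2:8])=[O:6]`

One group is all that separates the two structures: the group on N5 is 2-chlorophenyl in `[CH2:8]=[N+:5](c1ccccc1Cl)[C-:1](C#N)[C:7](C)=[O:6]` and 4-nitrophenyl in `[CH2:8]=[N+:5](c1ccc([N+](=O)[O-])cc1)[C-:1](C#N)[C:7](C)=[O:6]`. Everything else is identical in the two molecules: the cyano group and the acetyl group on C1, and the methylene end C8 on N5.

Before anything is claimed about that group, it has to be known where it stands relative to the atoms that react. The step, drawn for the 2-chlorophenyl member, is `C[C:7]([C-:1](C#N)[N+:5](c1ccccc1Cl)=[CH2:8])=[O:6]>>C[C:7]1=[C:1](C#N)[N:5](c2ccccc2Cl)[CH2:8][O:6]1`. The drawing can be read bond by bond. The oxygen O6 of the acetyl group closes onto C8, and C8-O6 is the new bond. C7-O6 drops to a single bond, C1-C7 rises to a double bond, and N5-C8 drops to a single bond. The ring that closes has five atoms. As drawn, N5 itself gains no bond and loses none: its three neighbours stay C1, C8 and the aryl ring. The varied group is bonded to N5, and N5 is bonded to C8, the carbon that takes up the new bond.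

Three things are open. Does the swap of groups touch the barrier at all, and in which direction? Does anything change at the saddle point, in its place on the path or in the charges on the joining atoms? Does the step end at a different energy?

The energies need their terms stated: unless something else is named, barriers are counted from the reactant at its lowest located minimum and given in electronic energy, in the gas phase, at ωB97M-V/def2-TZVP//B3LYP-D3(BJ)/def2-SVP. Now the barrier. In the calculation, going from the 2-chlorophenyl member to the 4-nitrophenyl member lowers the barrier in electronic energy above the reactant at its lowest located minimum at ωB97M-V/def2-TZVP//B3LYP-D3(BJ)/def2-SVP in the gas phase by 1.6 kcal/mol, from 5.8 kcal/mol to 4.2 kcal/mol.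

A barrier is one number for the whole climb, and the structure at its top still has to be looked at. Any talk of how far the bonds have come needs its terms too: by bond order is meant the Wiberg bond order in the IAO basis, by charge the IAO charge, at B3LYP-D3(BJ)/def2-SVP. Where along the path does each saddle point lie? The transition state is early in both members.

The new bond joins C8, the neighbour of N5, to O6, and these are the two atoms to inspect in both members. What charge does each carry at the top? The two members are about the same in the charge on C8 and the charge on O6, all at the transition state.

The other end of the path remains to be checked. Where does each member finish? Comparing the two ends of the step, the reaction energy in electronic energy between the reactant and the product, each at its lowest located minimum at ωB97M-V/def2-TZVP//B3LYP-D3(BJ)/def2-SVP in the gas phase for the 2-chlorophenyl member, -14.5 kcal/mol, and that for the 4-nitrophenyl member, -15.0 kcal/mol, are about the same.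

One question is left: does the effect on the barrier depend on how the energy is evaluated? For comparison, the barrier in electronic energy above the reactant at its lowest located minimum at B3LYP-D3(BJ)/def2-SVP in the gas phase for the 2-chlorophenyl member, 7.1 kcal/mol, is higher than that for the 4-nitrophenyl member, 5.0 kcal/mol.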